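`[H]/N=[C:8](/[CH:7]=[CH2:1])[CH2:3][CH2:5][NH2:2]`

Trust nothing yet; read the drawing. C8 bears an imine nitrogen and, on one side, a vinyl group made of C7 and C1. On its other side hangs a two-carbon chain, C3 then C5, and C5 carries the primary amine nitrogen N2. The reaction as drawn is `[H]/N=[C:8](/[CH:7]=[CH2:1])[CH2:3][CH2:5][NH2:2]>>[CH2:3]=[CH2:5].N=[C:8]=[CH:7][CH2:1][NH2:2]`. What must change can be read straight off. N2-C1 forms, while C3-C8 and C5-N2 break, so one bond forms and two break. C3-C5 rises to a double bond and leaves as the ethylene unit. C8-C7 rises to a double bond and C7-C1 drops to a single bond, so C8 ends between two double bonds. The reacting atoms N2, C1, C7, C8, C3 and C5 form a ring of six atoms at the transition state.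

What should one expect from this? The forecaster reasoned that a nitrogen carried across the chain would be a clumsy transfer. It argued that an endothermic change and a lone pair pushed onto a vinyl group should add to the barrier. From the structures one would expect conjugate attack of N2 on C1 to come first. The forecaster thought that C5-N2 should lag, since breaking it early would leave a poorly stabilized cationic carbon. It pictured the chain fragmenting in a second phase, with both phases passing through a single transition state. It reasoned that the step should be clearly endothermic, and it expected a late transition state with the ring largely assembled.

Now the path. Barriers are counted from the minimum at the reactant end of the path; unless something else is named they are given in electronic energy, in the gas phase, at B3LYP-D3(BJ)/def2-SVP. By bond order is meant the Wiberg bond order in the IAO basis.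

Look at N2-C1: how long is it, and what of C3-C8 and C5-N2? 1% into the stretch of the path in which the bonds change, the electronic energy at B3LYP-D3(BJ)/def2-SVP in the gas phase stands at 23.8 kcal/mol above the minimum at the reactant end of the path; N2-C1 is 2.20 Å long (bond order 0.16), C3-C8 is 1.53 Å long (0.99), C5-N2 is 1.47 Å long (1.02).

And does C3-C8 give at all, or C5-N2? 51% into that stretch the energy stands at 54.4 kcal/mol; N2-C1 is 1.54 Å long (bond order 0.85), C3-C8 is 1.77 Å long (0.83), C5-N2 is 1.64 Å long (0.87).

At 51% of that stretch the path is not yet at its end: the energy there lies 22.5 kcal/mol above the minimum at the product end of the path. The calculation gives a reaction energy in electronic energy between the minima at the two ends of the path at B3LYP-D3(BJ)/def2-SVP in the gas phase that comes to 31.9 kcal/mol.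

Where on this stretch is the saddle? The transition state comes at 71% of the stretch of the path in which the bonds change. The blind forecast that the transition state would be late holds: judged by how far the bond changes have come, the transition state is late.

How high is the climb to it? The climb comes out as a barrier of 72.5 kcal/mol in electronic energy above the minimum at the reactant end of the path at B3LYP-D3(BJ)/def2-SVP in the gas phase, beside a barrier of 79.8 kcal/mol in electronic energy above the minimum at the reactant end of the path at ωB97M-V/def2-TZVP//B3LYP-D3(BJ)/def2-SVP in the gas phase. On the height, the blind forecast of 52.0 kcal/mol for the barrier in electronic energy above the minimum at the reactant end of the path at B3LYP-D3(BJ)/def2-SVP in the gas phase was 20.5 kcal/mol too low.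

Do the three bonds change together, or one after the other? N2-C1 reaches half of its change at 22% of the stretch of the path in which the bonds change; C3-C8 reaches half of its change at 68% of that stretch; C5-N2 reaches half of its change at 70% of that stretch. Along the path C3-C8 lags behind N2-C1. For N2-C1 and C5-N2, the blind forecast that N2-C1 would change before C5-N2 along the path holds: along the path C5-N2 lags behind N2-C1.

What of the two breaking bonds at the saddle? C3-C8 and C5-N2 are about equally far along at the transition state. The blind forecast that the path would run in two stages holds: the path runs in two stages through a single transition state, with no minimum between them.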